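`COC(=O)c1ccc([C@H:3]2[CH:8]=[CH:9][CH2:7][O:1][S@:5]2=O)cc1`

Two bonds have to break: C3-S5 and C7-O1. I write the step down as drawn: `COC(=O)c1ccc([C@H:3]2[CH:8]=[CH:9][CH2:7][O:1][S@:5]2=O)cc1>>COC(=O)c1ccc(/[CH:3]=[CH:8]/[CH:9]=[CH2:7])cc1.O=[S:5]=[O:1]`.

As drawn, from left to right, this step is a retro-hetero-Diels-Alder loss of sulfur dioxide from a sultine to a diene.

Now I read the reactant, atom by atom. The ring holds six atoms: C3, C8, C9, C7, O1 and S5. C3 is a ring carbon with one hydrogen, and it carries the benzene ring. That benzene ring has a methyl ester at the para position. C3 is bonded to S5 on one side and to C8 on the other. C8 and C9 share the ring's double bond. C7 is a methylene carbon between C9 and O1. O1 links C7 to S5. S5 carries a second oxygen outside the ring, double-bonded, and that oxygen has no label. C3 and S5 are both drawn as stereocentres. In the products neither is one.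

I check the two sides of the drawing against each other. The fragment that leaves is S5 with O1 and the unlabelled oxygen. The other fragment is the carbon chain C3, C8, C9, C7, still attached to the benzene ring. C3-C8 rises to a double bond, and C9-C7 rises to a double bond. C8-C9 drops to a single bond. O1-S5 rises to a double bond. Every one of the six ring atoms stands in one of these bonds.

Three things are open: the place of the transition state, its height, and how the two ends of the path compare. Before I put numbers on any of this, I fix my terms. What follows is electronic energy at B3LYP-D3(BJ)/def2-SVP in the gas phase wherever nothing else is named, with each barrier counted from the minimum at the reactant end of the path. The bond orders are of Wiberg's kind, in the IAO basis.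

I walk the path from the reactant end. I keep my eyes on C3, S5, C7 and O1, the atoms of the two breaking bonds. In the calculation, 49% into the stretch of the path in which the bonds change, the electronic energy at B3LYP-D3(BJ)/def2-SVP in the gas phase stands at 17.5 kcal/mol above the minimum at the reactant end of the path; C3-S5 is 2.35 Å long (bond order 0.39), C7-O1 is 1.80 Å long (0.57).

Next comes the saddle point. Where does the transition state lie? The transition state comes at 54% of the stretch of the path in which the bonds change. How far have the bond changes come there? Judged by how far the bond changes have come, the transition state is central. How high does the saddle point stand? The calculation gives a barrier in electronic energy above the minimum at the reactant end of the path at B3LYP-D3(BJ)/def2-SVP in the gas phase that comes to 18.1 kcal/mol. Beside it stands a barrier in electronic energy above the minimum at the reactant end of the path at ωB97M-V/def2-TZVP//B3LYP-D3(BJ)/def2-SVP in the gas phase that comes to 23.8 kcal/mol. The path runs in one stage.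

I stay with C3-S5 and C7-O1 and go on past the saddle point. On the computed path, 73% into the stretch of the path in which the bonds change, the electronic energy at B3LYP-D3(BJ)/def2-SVP in the gas phase stands at 13.5 kcal/mol above the minimum at the reactant end of the path; C3-S5 is 2.53 Å long (bond order 0.17), C7-O1 is 2.23 Å long (0.16). At 73% of that stretch the path is not yet at its end: the energy there lies 7.7 kcal/mol above the minimum at the product end of the path. The step as drawn has a reaction energy of 5.8 kcal/mol in electronic energy between the minima at the two ends of the path at B3LYP-D3(BJ)/def2-SVP in the gas phase.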